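How do I read this step from its structures, and how far does its barrier depend on the kind of calculation behind it?

Start with the groups that sit on and next to the reacting atoms in the reaction as drawn: `CC(=O)[N-:8]/[N+:3](C)=[N:4]/C.COC[CH:9]=[CH2:2]>>COC[C@@H:9]1[N:8](C(C)=O)[N:3](C)[N:4](C)[CH2:2]1`. As drawn, from left to right, this step is a 1,3-dipolar cycloaddition of an azimine to an alkene.

The azimine is a chain of three nitrogens, N8, N3 and N4. N8, at one end of the chain, bears the acetyl group and a formal negative charge. N3, in the middle, bears a methyl group and a formal positive charge. N4, at the other end, bears a methyl group and is joined to N3 by a double bond.

The alkene has a single substituent on its double bond. C2 is a bare methylene end with two hydrogens. C9 bears one hydrogen and the methoxymethyl group, whose ether oxygen is separated from C9 by one methylene carbon.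

Now pair the ends of the chain with the ends of the double bond. The new bond N4-C2 joins the methyl-bearing end of the chain to the methylene end of the alkene. The new bond N8-C9 joins the nitrogen with the acetyl group to the carbon with the side chain. In the same step, N4-N3 drops to a single bond and C2-C9 drops to a single bond. At the saddle point the reacting atoms form a ring of five atoms, and the transition state is exo.

The product has a new saturated ring of five atoms, three nitrogens in a row and two carbons, and no formal charges. C9 is now a stereocentre, drawn with one configuration.

Electronic energies in the gas phase, barriers from the separated molecules; both levels on geometries from B3LYP-D3(BJ)/def2-SVP. This step's barrier reads 15.3 kcal/mol at B3LYP/def2-SVP and 5.6 kcal/mol at B3LYP-D3(BJ)/def2-SVP, a move by -9.7 kcal/mol. Eight of ten of the 154 steps of its class computed alike show a move between -11.6 kcal/mol and -8.5 kcal/mol, with a median of -10.3 kcal/mol: this step lies inside that span. The barrier at B3LYP/def2-SVP with the class's median added came within 1.8 kcal/mol of the barrier at B3LYP-D3(BJ)/def2-SVP in eight of ten or more of these steps: allow for as much on a next step of the class. Held against this step: the sum, 5.0 kcal/mol, lies 0.6 kcal/mol from the barrier at B3LYP-D3(BJ)/def2-SVP, 5.6 kcal/mol: inside the allowance. With the geometries unchanged, a better level, ωB97M-V/def2-TZVP, gives this step a barrier of 13.5 kcal/mol.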